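Which bonds have to be made and broken on the way through `CC[c:6]1o[cH:5][cH:3][cH:4]1.O=C[CH:9]=[CH2:7]>>CC[C@:6]12O[C@H:5]([CH:3]=[CH:4]1)[C@H:9](C=O)[CH2:7]2`, and what is the barrier of this step?

The step drawn here, read from left to right, is a Diels-Alder reaction.

Two bonds have to be made, C6-C7 and C5-C9, and no bond is broken outright. The diene is the furan ring of `CC[c:6]1o[cH:5][cH:3][cH:4]1`. Its ring oxygen links C6 and C5; C6 carries the ethyl group, while C5, C3 and C4 each carry a hydrogen. The dienophile is acrolein, `O=C[CH:9]=[CH2:7]`: C7 is its methylene end, and C9 carries a hydrogen and the formyl group. C6-C4 and C3-C5 each drop to a single bond, C7-C9 drops to a single bond, and C4-C3 rises to a double bond. In the product, `CC[C@:6]12O[C@H:5]([CH:3]=[CH:4]1)[C@H:9](C=O)[CH2:7]2`, a new carbon ring runs through C6, C7, C9, C5, C3 and C4, and the oxygen bridges C6 and C5. C6 now bears the ethyl group, the oxygen, C4 and C7; C5 bears a hydrogen, the oxygen, C3 and C9. At the saddle point the reacting atoms form a ring of six atoms, and the shape is endo, with formyl as the reference group, and s-cis.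

In this class two molecules meet at the saddle point; its barriers here are measured from the separated molecules, at B3LYP-D3(BJ)/def2-SVP, gas phase, on that level's own geometries and harmonic frequencies. Vibrations keep half a quantum each even at absolute zero: the zero-point energy; its change on the way to the saddle point goes into the barrier. For this step the calculation gives 12.4 kcal/mol in electronic energy and 14.1 kcal/mol with zero-point energy: its correction is +1.7 kcal/mol. The class is counted over 3,922 steps: their median correction is +1.7 kcal/mol, and four in five of them fall between +1.3 kcal/mol and +2.1 kcal/mol; the step told here lies inside that range. With 1.7 kcal/mol added, the electronic barrier met the barrier with zero-point energy within 0.4 kcal/mol in at least four of five counted steps; the same serves for a further step of the class. For this step the sum is 14.1 kcal/mol, the computed barrier 14.1 kcal/mol: a gap of 0.0 kcal/mol, inside the margin.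

How often such an estimate holds was counted on some computed cases of the class; for further cases it may hold less often.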